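`F/[CH:9]=[CH:4]/[CH:2]=[CH2:8].C1CC1[CH:1]=[O:5]>>F[C@@H:9]1[CH:4]=[CH:2][CH2:8][C@H:1](C2CC2)[O:5]1`

`F/[CH:9]=[CH:4]/[CH:2]=[CH2:8].CC(C)[CH:1]=[O:5]>>CC(C)[C@@H:1]1[CH2:8][CH:2]=[CH:4][C@H:9](F)[O:5]1`

The pair shown is made of two reactions of a single class: from left to right as drawn, a hetero-Diels-Alder reaction of a diene with a heterodienophile each time.

The cyclopropyl member has a cyclopropyl group on C1 where the isopropyl member has an isopropyl group, and that is the single change between the two drawings. The left-hand side of each reaction holds two molecules: a diene with double bonds between C8 and C2 and between C4 and C9, with fluorine on C9, and an aldehyde whose carbon C1 is double-bonded to O5. The right-hand side of each holds one molecule, a six-membered ring made of C1, C8, C2, C4, C9 and O5. This ring has two bonds that the left-hand side lacks: C8-C1 forms between the end carbon of the diene and the aldehyde carbon, and C9-O5 forms between the fluorine-bearing carbon and the aldehyde oxygen. C1-O5 drops to a single bond. C8-C2 drops to a single bond. C4-C9 drops to a single bond. C2-C4 rises to a double bond. The changed group sits directly on C1, an atom whose bonds change: on the left-hand side it is attached to the aldehyde carbon, and on the right-hand side to the ring carbon bonded to both O5 and C8.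

The reaction energies compared come from the single level B3LYP-D3(BJ)/def2-SVP, for the gas phase; one definition serves both members: right-hand side less left-hand side, taken between the separate, relaxed molecules of the two sides; reaction energies are ranked with their signs, the more negative being the lower, and not ranked at 1.0 kcal/mol or less apart; structures are not part of the comparison: reactants and products are those of B3LYP-D3(BJ)/def2-SVP, and so are the harmonic frequencies; in the free energies the temperature is 298.15 K and each molecule is an ideal gas at 1 atm; where two molecules become one, the free motion of two is traded for vibration in one, and the entropy so lost puts the reaction energy in free energy above the electronic one.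

Taken in electronic energy, the reaction energy is -30.2 kcal/mol in the cyclopropyl member's case and -32.9 kcal/mol in the isopropyl member's; the difference comes to 2.7 kcal/mol, and the lower value belongs to the isopropyl member.

The cyclopropyl member's reaction energy in free energy amounts to -11.1 kcal/mol, the isopropyl member's to -12.9 kcal/mol: a difference of 1.8 kcal/mol, and the isopropyl member lies lower.

The isopropyl member's reaction energy less the cyclopropyl member's equals the energy of an exchange on paper, in which the isopropyl member's reaction runs forwards and the cyclopropyl member's backwards.

As the kind of energy changes, the cyclopropyl member's reaction energy shifts by +19.1 kcal/mol, the isopropyl member's by +20.0 kcal/mol: the difference goes from -2.7 kcal/mol to -1.8 kcal/mol, a change of 0.9 kcal/mol.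

For 479 pairs from 470 reactions of the class, this change of the kind of energy shifts a reaction energy by 18.9 kcal/mol and the difference within a pair by 0.3 kcal/mol, median sizes; in eight pairs out of ten the difference changes by at most 0.7 kcal/mol; a lower member is named in electronic energy in 337 pairs; in free energy that member stays lower in 317, gives way in none, and the call is too close in 20; that count includes this pair.

On a further pair from this class, carry the difference in electronic energy over unchanged; eight times out of ten the difference in free energy lies within 0.7 kcal/mol of that; the ranking is kept in 317 of 337 ranked pairs; one reaction energy alone shifts by 18.9 kcal/mol in the median, at least double the 0.3 kcal/mol of a difference; the accuracy of the harmonic treatment is not what these counts test.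

Held against that rule, this pair's difference changes by 0.9 kcal/mol, outside the rule's 0.7 kcal/mol; the ranking is the same both times: the isopropyl member lies lower in electronic energy and in free energy.

How often such an estimate holds was counted on some computed cases of the class; for further cases it may hold less often.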